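The question is how high the barrier of the step `CC(C)[S@@:3](=[O:4])[S:6][CH:2]1CCCC1>>CC(C)[S:3][OH:4].C1CC[C:2](=[S:6])C1` stands and what its transition state looks like. As drawn, from left to right, this step is a syn elimination of a thiosulfinate over five centres, giving a thiocarbonyl compound and a sulfenic acid.

The forecaster could see the structures, the bonds that change, the level and the medium, and it saw no number of the calculation. The drawing shows S3 bonded to the isopropyl group, to O4 and to S6. S6 is bonded to C2, a carbon of a five-membered ring, and C2 carries H2. In the same step H2-O4 forms, H2-C2 breaks and S6-S3 breaks. C2-S6 rises to a double bond and S3-O4 drops to a single bond. The reacting atoms form a ring of five atoms at the transition state.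

The forecaster reasoned that a sulfur-sulfur bond would stretch and break more readily than a carbon-sulfur bond, and that this should lower the barrier. Against that, the weak pi bond of the thiocarbonyl group should give little stabilization. The forecaster judged that these effects would net out to a single figure for the free-energy barrier. The forecaster judged the oxygen-hydrogen distance at the transition state from a proton transfer that should be roughly midway. The soft sulfur-sulfur bond was thought to lengthen easily, so it should stretch well beyond its normal length. The forecaster concluded that the transition state would be central, midway between reactant and product in geometry.

The calculation locates a saddle point with a single imaginary frequency of 1214i cm-1, and the path runs in one stage. H2-C2 makes up 51% of the stretching of the three forming and breaking bonds in the imaginary mode, H2-O4 makes up 49% of the stretching of the three forming and breaking bonds in the imaginary mode, and S6-S3 makes up 0% of the stretching of the three forming and breaking bonds in the imaginary mode.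

For the height of that saddle point, here the level is M06-2X/def2-TZVP//B3LYP-D3(BJ)/def2-SVP in the gas phase, energies are told in free energy (low modes after Grimme, 1 atm) and a barrier is measured from the reactant at its lowest located minimum, save where something else is named. Level after level on the same structures (the saddle point and the minima on both sides, from B3LYP-D3(BJ)/def2-SVP), the barrier in free energy (low modes after Grimme, 1 atm) above the reactant at its lowest located minimum in the gas phase reads 12.3 kcal/mol at B3LYP-D3(BJ)/def2-SVP, 14.9 kcal/mol at B3LYP-D3(BJ)/6-31G(d), 23.4 kcal/mol at ωB97M-V/def2-TZVP, 15.0 kcal/mol at ωB97X-D/def2-SVP and 21.8 kcal/mol at M06-2X/def2-TZVP. The blind forecast of 30.0 kcal/mol for the barrier in free energy (low modes after Grimme, 1 atm) above the reactant at its lowest located minimum at M06-2X/def2-TZVP//B3LYP-D3(BJ)/def2-SVP in the gas phase proved 8.2 kcal/mol too high. The step as drawn has a -1.7 kcal/mol reaction energy at M06-2X/def2-TZVP//B3LYP-D3(BJ)/def2-SVP in the gas phase, in free energy (low modes after Grimme, 1 atm), between the separate, relaxed molecules of the two sides.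

Now the geometry of the transfer. The carbon-hydrogen bond starts from H2-C2 measuring 1.11 Å at the reactant end of the path and reaches H2-C2 measuring 1.34 Å at the transition state. On the oxygen side, the product end has H2-O4 measuring 0.98 Å at the product end of the path, and the saddle point has H2-O4 measuring 1.24 Å at the transition state. The forecast of 1.30 Å for H2-O4 proved 0.06 Å too long, which counts as a hit. The bond between the two sulfur atoms opens from S6-S3 measuring 2.22 Å at the reactant end of the path to S6-S3 measuring 2.61 Å at the transition state. The forecast of 2.70 Å for S6-S3 proved 0.09 Å too long, which counts as a hit.

The electronic picture comes next, and charges are IAO charges and bond orders are Wiberg bond orders in the IAO basis, at B3LYP-D3(BJ)/def2-SVP. The saddle point carries H2-O4 with a bond order of 0.44 at the transition state and H2-C2 with a bond order of 0.44. The bond order of H2-C2 at the transition state, 0.44, and that of S6-S3, 0.40, are about the same. Beside them stand C2-S6 with a bond order of 1.35 at the transition state and S3-O4 with a bond order of 1.10. O4 holds -0.80 e on O4 at the reactant end of the path and then -0.65 e on O4 at the transition state. The migrating atom holds 0.15 e on H2 at the reactant end of the path and then 0.24 e on H2 at the transition state.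

How far has each bond come at the saddle point? H2-O4 has covered 53% of the way to its product bond order, H2-C2 has covered 51% of the way to its product bond order, and S6-S3 has covered 48% of the way to its product bond order. The three forming and breaking bonds have made 51% of their change in bond order on average, with a synchronicity of 0.97 at the transition state. Along the path H2-O4 and H2-C2 change together, and H2-O4 and H2-C2 are about equally far along at the transition state. The blind forecast that the transition state would be central holds: the saddle point is central.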